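Start with what sits on the reacting atoms of `CO[c:6]1o[cH:5][cH:2][cH:3]1.c1cc(C[CH:9]=[O:4])ccn1>>CO[C@@:6]12O[C@@H:5]([CH:2]=[CH:3]1)[O:4][C@H:9]2Cc1ccncc1`. In the five-membered ring on the left, C6 carries a methoxy group, and the ring oxygen links C6 to C5, which carries a hydrogen. C3 and C2 complete that ring. In the other molecule, C9 is double bonded to O4, and a methylene group joins C9 to a pyridine ring.

Which bonds change? Two bonds form, C6-C9 and C5-O4. C9-O4 drops to a single bond, C3-C2 rises to a double bond, and C6-C3 and C2-C5 drop to single bonds. At the endo transition state the reacting atoms form a ring of six atoms.

As drawn, from left to right, this step is a hetero-Diels-Alder reaction of a diene with a heterodienophile.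

How hard and how rewarding should this step be, judged from the structures alone? The forecaster judged the aldehyde a poor partner for the ring. It reasoned that the pyridylmethyl group neither conjugated with the carbonyl nor withdrew strongly from it. A barrier set by that weak partner would be expected. The forecaster expected the ring to give up its special stabilisation on reacting. It reasoned that a strong carbon-oxygen double bond would be spent for a single bond. It argued that the two oxygens on each of C5 and C6 would win some energy back. The forecaster concluded that the products would lie slightly below the separated reactants.

Before any number comes the convention: unless the sentence names something else, read every energy as electronic energy at ωB97M-V/def2-TZVP on geometries from B3LYP-D3(BJ)/def2-SVP in the gas phase and every barrier as measured from the separated molecules.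

How high is the saddle point? The calculation gives a barrier that comes to 23.2 kcal/mol above the separated molecules, in electronic energy at ωB97M-V/def2-TZVP//B3LYP-D3(BJ)/def2-SVP in the gas phase. The blind forecast of 27.0 kcal/mol for the barrier in electronic energy above the separated molecules at ωB97M-V/def2-TZVP//B3LYP-D3(BJ)/def2-SVP in the gas phase turned out 3.8 kcal/mol too high.

What happens to that figure as the kind of energy changes? The barrier, counted from the separated molecules, rises by 1.6 kcal/mol when electronic energy with zero-point energy takes the place of electronic energy at B3LYP-D3(BJ)/def2-SVP in the gas phase. The enthalpy of activation is the heat content of the transition state minus that of the separated molecules, with thermal motion counted on top of the zero-point energy. This kind of energy yields a barrier that comes to 23.9 kcal/mol above the separated molecules, in enthalpy at ωB97M-V/def2-TZVP//B3LYP-D3(BJ)/def2-SVP in the gas phase.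

Free energy comes next, with a barrier that comes to 39.6 kcal/mol above the separated molecules, in free energy (harmonic, 1 atm) at ωB97M-V/def2-TZVP//B3LYP-D3(BJ)/def2-SVP in the gas phase. The treatment of the low modes then gives a barrier that comes to 39.6 kcal/mol above the separated molecules, in free energy (low modes after Grimme, 1 atm) at ωB97M-V/def2-TZVP//B3LYP-D3(BJ)/def2-SVP in the gas phase. A change of standard state brings a barrier that comes to 37.7 kcal/mol above the separated molecules, in free energy (harmonic, 1 M) at ωB97M-V/def2-TZVP//B3LYP-D3(BJ)/def2-SVP in the gas phase. With both changes in place, the saddle point stands at a barrier that comes to 37.7 kcal/mol above the separated molecules, in free energy (low modes after Grimme, 1 M) at ωB97M-V/def2-TZVP//B3LYP-D3(BJ)/def2-SVP in the gas phase.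

Where does the step lead? The step has a reaction energy of -2.7 kcal/mol between the separate, relaxed molecules of the two sides, in electronic energy at ωB97M-V/def2-TZVP//B3LYP-D3(BJ)/def2-SVP in the gas phase. The blind forecast of -5.0 kcal/mol for the reaction energy in electronic energy between the separate, relaxed molecules of the two sides at ωB97M-V/def2-TZVP//B3LYP-D3(BJ)/def2-SVP in the gas phase turned out 2.3 kcal/mol too low. The path has a reaction energy of 4.5 kcal/mol between the minima at the two ends of the path, in electronic energy at ωB97M-V/def2-TZVP//B3LYP-D3(BJ)/def2-SVP in the gas phase. The path also shows a reaction energy of 11.0 kcal/mol between the minima at the two ends of the path, in electronic energy at B3LYP-D3(BJ)/def2-SVP in the gas phase.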